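Let's start with the bonds that have to be made and broken, atom by atom, in this reaction: `C[C:8](C)=[C:5]=O.O=[C:2]=[CH:1]C(F)(F)F>>C[C:8]1(C)[C:5](=O)[C@@H:1](C(F)(F)F)[C:2]1=O`. As drawn, from left to right, this step is a [2+2] cycloaddition of two ketenes to a cyclobutane-1,3-dione.

Take the left side. What are the two molecules? The first is dimethylketene: C8 carries two methyl groups and is double-bonded to C5, and C5 is double-bonded in turn to an oxygen. The second is trifluoromethylketene: C1 carries one hydrogen and a trifluoromethyl group and is double-bonded to C2, and C2 is double-bonded to its own oxygen. Each molecule thus brings a chain of three atoms, carbon, carbon, oxygen, joined by two double bonds.

What has to be made? Look at the right side and you find two new bonds. C8-C2 forms, and this new bond links the two molecules at one end. C5-C1 forms, and this new bond links them at the other end.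

What has to be broken? Search the drawing for a bond that is lost outright and you find none. C8-C5 drops to a single bond, and C1-C2 drops to a single bond. Both carbon-oxygen double bonds stand unchanged as drawn.

Now walk around the product: C8 to C5, C5 to C1, C1 to C2, C2 to C8. That ring has four members, and its two carbonyl groups stand opposite each other.

What do the reacting atoms bear? C8 has its two methyl groups and no hydrogen, and it keeps both methyl groups in the product, where it is bonded to C5 and C2 as well. C1 keeps its hydrogen and its trifluoromethyl group. C5 and C2 bear nothing beyond their oxygens.

Are the two new bonds alike, then? As drawn, they are different. C8-C2 joins the carbon with the two methyl groups to the carbonyl carbon of the trifluoromethyl partner. C5-C1 joins the carbonyl carbon of the dimethyl partner to the carbon with the hydrogen and the trifluoromethyl group.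

How far have these two new bonds come at the saddle point, and where does that place this step among its like?

Energies are electronic, at B3LYP-D3(BJ)/def2-SVP in the gas phase, counted from the complex of the two partners; how far a bond has come means the share made of its change in Wiberg bond order between the path's two ends. The step has a barrier of 15.7 kcal/mol and a reaction energy of -23.3 kcal/mol. At the saddle point C8-C2 measures 1.69 Å (bond order 0.70) and C5-C1 measures 2.55 Å (bond order 0.16). The 68 steps of its class, computed alike, have a median of 39% for how far the two forming bonds have come at the saddle point, and eight of ten lie between 29% and 47%; here it is 46% on the mean: this step lies at the upper edge of that span, within a point of its end. Cut in two at their median reaction energy, -27.8 kcal/mol, these steps part so: the more downhill half has its saddle points at a median of 33%, the other half at 43%: in this class the bonds have come less far at the saddle points of the more downhill steps; this step is of the less downhill half. Beside two other classes computed alike, from the most downhill on, each with its median reaction energy and the median of how far the bonds have come at its saddle points: 67 steps of the kind an allylboration of an aldehyde: -36.4 kcal/mol, 38%; this step's own class, 68 steps: -27.8 kcal/mol, 39%; 49 steps of the kind a loss of carbon monoxide from a pyrrole-2,3-dione to an imidoylketene: +39.7 kcal/mol, 75%. In 99 of every 100 steps of this step's class the bond that stands in C8-C2's place is further along at the saddle point than the one in C5-C1's, in 1 the other way round; in 0 the two are level or no call can be made; in this step C8-C2 is the further along. Within 10 points of the median of this step's class: there lie eight of ten or more of its steps, and so much a next step of the class has to allow for; less far the more downhill that next step is. At the more reliable ωB97M-V/def2-TZVP the median reaction energy for the loss of carbon monoxide from a pyrrole-2,3-dione to an imidoylketene would be about +31 kcal/mol in place of +39.7 kcal/mol.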